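`CC(=O)N(C)[C:4]1=[CH:9][C@@H:6](C)[N:8]=[N:1][CH2:3]1`

C4 of the reactant `CC(=O)N(C)[C:4]1=[CH:9][C@@H:6](C)[N:8]=[N:1][CH2:3]1` carries an amide nitrogen that also bears a methyl group and an acetyl group. C9 holds one hydrogen and a double bond to C4, C6 carries a methyl group, and C3 is a plain methylene. N8 and N1 are joined by a double bond and link C6 to C3. The ring has six members. The step as drawn is `CC(=O)N(C)[C:4]1=[CH:9][C@@H:6](C)[N:8]=[N:1][CH2:3]1>>CC(=O)N(C)[C:4](/[CH:9]=[CH:6]/C)=[CH2:3].[N:8]#[N:1]`. As drawn, from left to right, this step is a retro-Diels-Alder loss of dinitrogen from a 3,6-dihydropyridazine to a diene. The bonds C6-N8 and C3-N1 break. C6-C9 rises to a double bond, and so does C4-C3. C9-C4 drops to a single bond, and N1-N8 rises to a triple bond.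

The forecaster reasoned that the amide nitrogen on C4 would donate into the forming diene. It expected this donation to lower the barrier. It thought that a ring holding an azo unit would lose dinitrogen under gentle heating. On the reaction energy, the forecaster argued that a weak pair of carbon-nitrogen bonds and an azo double bond would be traded for a nitrogen triple bond and a conjugated diene. It reasoned that the departure of a small, very stable molecule would drive the reaction forward.

Energies are given in electronic energy at ωB97M-V/def2-TZVP//B3LYP-D3(BJ)/def2-SVP in the gas phase, unless something else is named, and a barrier is counted from the reactant at its lowest located minimum. How high is the climb to the saddle point? The calculation gives an 11.7 kcal/mol barrier in electronic energy above the reactant at its lowest located minimum at ωB97M-V/def2-TZVP//B3LYP-D3(BJ)/def2-SVP in the gas phase. The blind forecast of 27.0 kcal/mol for the barrier in electronic energy above the reactant at its lowest located minimum at ωB97M-V/def2-TZVP//B3LYP-D3(BJ)/def2-SVP in the gas phase came out 15.3 kcal/mol too high.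

Zero-point energy is the vibrational energy that a molecule keeps even in its lowest vibrational state. With that term included, the step has a 9.9 kcal/mol barrier in electronic energy with zero-point energy above the reactant at its lowest located minimum at ωB97M-V/def2-TZVP//B3LYP-D3(BJ)/def2-SVP in the gas phase. Next in the sequence comes a 10.1 kcal/mol barrier in enthalpy above the reactant at its lowest located minimum at ωB97M-V/def2-TZVP//B3LYP-D3(BJ)/def2-SVP in the gas phase. One kind further, the step shows a 9.7 kcal/mol barrier in free energy (harmonic, 1 atm) above the reactant at its lowest located minimum at ωB97M-V/def2-TZVP//B3LYP-D3(BJ)/def2-SVP in the gas phase. The treatment of the low modes is the next choice. Here the figure is a 9.7 kcal/mol barrier in free energy (low modes after Grimme, 1 atm) above the reactant at its lowest located minimum at ωB97M-V/def2-TZVP//B3LYP-D3(BJ)/def2-SVP in the gas phase. The standard state comes last, and the two variants are a 9.7 kcal/mol barrier in free energy (harmonic, 1 M) above the reactant at its lowest located minimum at ωB97M-V/def2-TZVP//B3LYP-D3(BJ)/def2-SVP in the gas phase and a 9.7 kcal/mol barrier in free energy (low modes after Grimme, 1 M) above the reactant at its lowest located minimum at ωB97M-V/def2-TZVP//B3LYP-D3(BJ)/def2-SVP in the gas phase.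

The same structures can also be passed to other methods. Keeping the structures of the saddle point and of the minima on both sides as B3LYP-D3(BJ)/def2-SVP gave them, the barrier in electronic energy above the reactant at its lowest located minimum in the gas phase is 8.4 kcal/mol at B3LYP-D3(BJ)/def2-SVP, 7.7 kcal/mol at B3LYP-D3(BJ)/6-31G(d), 11.0 kcal/mol at M06-2X/6-31G(d), 13.8 kcal/mol at ωB97X-D/def2-SVP and 11.7 kcal/mol at ωB97M-V/def2-TZVP. Taken one by one, going from B3LYP-D3(BJ)/def2-SVP to B3LYP-D3(BJ)/6-31G(d)//B3LYP-D3(BJ)/def2-SVP, in electronic energy in the gas phase, moves the barrier, counted from the reactant at its lowest located minimum, by 0.8 kcal/mol, which counts as about the same. In the same comparison, going from B3LYP-D3(BJ)/def2-SVP to M06-2X/6-31G(d)//B3LYP-D3(BJ)/def2-SVP, in electronic energy in the gas phase, raises the barrier, counted from the reactant at its lowest located minimum, by 2.6 kcal/mol. Likewise, going from B3LYP-D3(BJ)/def2-SVP to ωB97X-D/def2-SVP//B3LYP-D3(BJ)/def2-SVP, in electronic energy in the gas phase, raises the barrier, counted from the reactant at its lowest located minimum, by 5.4 kcal/mol.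

Loss of dinitrogen leaves the open-chain diene `C=C(/C=C/C)N(C)C(C)=O` beside `N#N`. The step closes with a reaction energy of -36.5 kcal/mol in electronic energy between the minima at the two ends of the path at ωB97M-V/def2-TZVP//B3LYP-D3(BJ)/def2-SVP in the gas phase. Beside it stands a reaction energy of -32.5 kcal/mol in electronic energy between the minima at the two ends of the path at B3LYP-D3(BJ)/def2-SVP in the gas phase. The third figure for this end of the step is a reaction energy of -37.8 kcal/mol in electronic energy between the separate, relaxed molecules of the two sides at ωB97M-V/def2-TZVP//B3LYP-D3(BJ)/def2-SVP in the gas phase. The blind forecast of -46.0 kcal/mol for the reaction energy in electronic energy between the separate, relaxed molecules of the two sides at ωB97M-V/def2-TZVP//B3LYP-D3(BJ)/def2-SVP in the gas phase came out 8.2 kcal/mol too low.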